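`CCOC(=O)[C:2]1=[CH:7][CH:6]=[CH:3][C@:9]1(C)[CH:8]=O`

The bond to be made is C8-C3 and the bond to be broken is C8-C9, as the drawn reaction has it: `CCOC(=O)[C:2]1=[CH:7][CH:6]=[CH:3][C@:9]1(C)[CH:8]=O>>CCOC(=O)[C:2]1=[C:9](C)[C@@H:3]([CH:8]=O)[CH:6]=[CH:7]1`. The step drawn here, read from left to right, is a [1,5]-sigmatropic shift of an acyl group around a cyclopentadiene ring.

The reactant is built on a five-membered carbon ring that runs C2, C7, C6, C3, C9 and back to C2. Four of these atoms are alkene carbons: one double bond joins C2 and C7, and the other joins C6 and C3. The fifth ring atom, C9, is saturated and carries two groups outside the ring, a methyl group and a formyl group. The formyl carbon is C8, which bears one hydrogen and a doubly bonded oxygen, and it keeps both through the step. C2 bears the ethyl ester group through the ester's carbonyl carbon. C7, C6 and C3 each bear one hydrogen.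

C9 has two ring neighbours, C2 with its ester group and C3 with its hydrogen. C8 is the atom that changes partners: it is bonded to C9 on the left of the arrow and to C3 on the right. The methyl group remains on C9, the ester group remains on C2, and the ring remains five-membered. The double bonds of the ring change places as well. C7-C2 drops to a single bond and C3-C6 drops to a single bond, while C9-C2 rises to a double bond and C6-C7 rises to a double bond.

The new saturated ring carbon in the product is C3, which bears the formyl group and its hydrogen, and C9 is now an alkene carbon bearing the methyl group.

Both barriers are electronic energies in the gas phase, counted from the reactant at its lowest located minimum, on geometries from B3LYP-D3(BJ)/def2-SVP. This step's barrier is 14.1 kcal/mol at B3LYP-D3(BJ)/def2-SVP and 14.6 kcal/mol at ωB97M-V/def2-TZVP: it moves by +0.5 kcal/mol. Over 136 steps of the class, computed alike, that change has a median of +2.2 kcal/mol; its middle eight tenths run from 0.0 kcal/mol to +3.3 kcal/mol: this step lies inside that span. What to allow for on a next step of this class computed alike: 2.2 kcal/mol around the barrier at B3LYP-D3(BJ)/def2-SVP with the class's median added, as in eight of ten or more of these steps. For this step the sum is 16.3 kcal/mol and the barrier at ωB97M-V/def2-TZVP 14.6 kcal/mol: 1.7 kcal/mol apart, within the allowance; with nothing added the two barriers lie 0.5 kcal/mol apart; this step is itself among the 136 steps counted.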